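Student: When somebody quotes "the barrier" of this cycloaddition, which number do they mean?

Let us begin with the two molecules as they are drawn. In `c1ccc([N+:1](=[CH2:4])[O-:5])cc1` the nitrogen N1 carries a phenyl ring, a positive formal charge, a double bond to the methylene carbon C4 and a single bond to O5, which holds the negative formal charge. In `N#CC[CH:3]=[CH2:8]` the alkene runs from C3 to the terminal methylene C8, and C3 bears a methylene group that ends in a cyano group. The product `N#CC[C@@H:3]1[CH2:4][N:1](c2ccccc2)[O:5][CH2:8]1` is a saturated ring of five atoms. To get there C4-C3 forms and O5-C8 forms. C4-N1 drops to a single bond, and C3-C8 drops to a single bond as well. At the saddle point the reacting atoms form a ring of five atoms, and the approach is endo.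

That is one saddle point. How high does it lie, and above what? Does the count start from two molecules that are apart, or from the pair after they have met? And what does the same geometry give at other levels and in a solvent model?

A convention comes before any number: barriers are counted from the separated molecules; unless something else is named they are given in electronic energy, in the gas phase, at ωB97M-V/def2-TZVP//B3LYP-D3(BJ)/def2-SVP. On that footing the calculation finds a 7.8 kcal/mol barrier in electronic energy above the separated molecules at ωB97M-V/def2-TZVP//B3LYP-D3(BJ)/def2-SVP in the gas phase.

Now the starting point. The two partners form a complex ahead of the saddle point, and from that zero the same climb comes out as a 14.4 kcal/mol barrier in electronic energy above the complex of the two partners at ωB97M-V/def2-TZVP//B3LYP-D3(BJ)/def2-SVP in the gas phase. Both numbers describe the same saddle point. At the level of the geometry itself, counted from the complex of the two partners the barrier in electronic energy at B3LYP-D3(BJ)/def2-SVP in the gas phase is 8.6 kcal/mol higher than counted from the separated molecules. One caution: in a basis of this size each partner borrows the other's basis functions once the two are close, which lowers the complex and the transition state by a few kcal/mol against the separated molecules (basis-set superposition).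

Next the level of theory. Nothing in the structures is touched: with the saddle point and the minima on both sides kept as optimised at B3LYP-D3(BJ)/def2-SVP, the barrier in electronic energy above the separated molecules in the gas phase comes to 1.8 kcal/mol at B3LYP-D3(BJ)/def2-SVP, 1.2 kcal/mol at B3LYP-D3(BJ)/6-31G(d), 3.7 kcal/mol at M06-2X/6-31G(d), 0.5 kcal/mol at PBE0-D3(BJ)/def2-SVP and 7.8 kcal/mol at ωB97M-V/def2-TZVP. Each can be held against the geometry's own level. For the other double-zeta basis, set against B3LYP-D3(BJ)/def2-SVP, B3LYP-D3(BJ)/6-31G(d)//B3LYP-D3(BJ)/def2-SVP moves the barrier, counted from the separated molecules, by 0.6 kcal/mol, which counts as about the same, both in electronic energy in the gas phase. For the two other functionals, set against B3LYP-D3(BJ)/def2-SVP, M06-2X/6-31G(d)//B3LYP-D3(BJ)/def2-SVP raises the barrier, counted from the separated molecules, by 1.9 kcal/mol, both in electronic energy in the gas phase, while set against B3LYP-D3(BJ)/def2-SVP, PBE0-D3(BJ)/def2-SVP//B3LYP-D3(BJ)/def2-SVP lowers the barrier, counted from the separated molecules, by 1.3 kcal/mol, both in electronic energy in the gas phase.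

The medium comes at the end, with two solvents and two continuum models for each. For toluene, going from the gas phase to a conductor-like polarizable continuum model of toluene at B3LYP-D3(BJ)/def2-SVP, in electronic energy, raises the barrier, counted from the separated molecules, by 2.0 kcal/mol, and going from the gas phase to the SMD (solvation model based on density) continuum model of toluene at B3LYP-D3(BJ)/def2-SVP, in electronic energy, raises the barrier, counted from the separated molecules, by 2.0 kcal/mol. For acetonitrile, going from the gas phase to a conductor-like polarizable continuum model of acetonitrile at B3LYP-D3(BJ)/def2-SVP, in electronic energy, raises the barrier, counted from the separated molecules, by 3.8 kcal/mol, and going from the gas phase to the SMD (solvation model based on density) continuum model of acetonitrile at B3LYP-D3(BJ)/def2-SVP, in electronic energy, raises the barrier, counted from the separated molecules, by 3.0 kcal/mol.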